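Student: If all I have is the drawn structures, how high would I put the barrier for this amino shift, and what does the transition state look like?

Let us begin with what the forecaster could see. It had the reactant `C=[C:2](O)[NH:8][CH:6](N)[NH2:4]` and the two products, `[H]/[N:8]=[CH:6]/N` and `C=[C:2](O)[NH2:4]`. It also had the list of the bonds that change, the method and the medium. It had no energy, no length and no bond order from any calculation.

The drawing itself says a good deal. N8 links the carbon C2, which carries the hydroxyl group, to C6. C6 in turn bears two amino groups, and one of them is N4. In the step C2-N4 forms, N8-C2 breaks and C6-N4 breaks. C6-N8 rises to a double bond. The amino group N4 thus moves from C6 to C2, and the molecule falls into two parts. The four reacting atoms C2, N8, C6 and N4 form a ring of four atoms at the transition state.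

From here the forecaster reasoned toward a barrier. It reasoned that an exchange of bonds inside so small a ring would be awkward for the orbitals, so that the climb should be a demanding one. The forecaster thought that the hydroxyl group and the amino group left on C6 would soften this by feeding electron density to C6 and to N8, but it was mistaken about the hydroxyl group, which sits on C2 and donates into the alkene. It expected N4 to approach C2 as a nucleophile. On balance the forecaster judged that the barrier should lie above that of a common proton transfer, and that it should stay below that of a four-centre shift among carbons and hydrogens only.

For the geometry, the forecaster pictured N4 as about equally bound to both carbons. It reasoned that making and breaking at N4 would be coupled in one motion, so that C2-N4 and C6-N4 should both be stretched to the same length. The forecaster assumed a reaction close to thermoneutral, and it concluded that the saddle point should be central.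

Now to the optimised structures, starting with the geometry around N4. The new bond is found with a C2-N4 distance of 1.63 Å at the transition state, on its way to a C2-N4 distance of 1.39 Å at the product end of the path. The blind forecast of 1.95 Å for C2-N4 at the transition state was 0.32 Å too long. The bond that N4 gives up starts from a C6-N4 distance of 1.45 Å at the reactant end of the path, and the saddle point has a C6-N4 distance of 1.54 Å at the transition state. On this second length, the forecast of 1.95 Å for C6-N4 was 0.41 Å too long. The third bond of the ring, N8-C2, starts from an N8-C2 distance of 1.41 Å at the reactant end of the path and reaches an N8-C2 distance of 1.77 Å at the transition state.

How far has each bond come? A word on terms: by bond order is meant the Wiberg bond order in the IAO basis, by charge the IAO charge, at B3LYP-D3(BJ)/def2-SVP. By that count C2-N4 has covered 63% of the way to its product bond order at the transition state, and N8-C2 has covered 47% of the way to its product bond order. For the bond from C6, C6-N4 has covered 18% of the way to its product bond order. On average the three forming and breaking bonds stand at 42% of their change in bond order. As for where the saddle point stands on the path, the blind forecast that the transition state would be central holds: the saddle point is central.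

The motion across the top belongs to a single imaginary frequency of 441i cm-1. Within it N8-C2 makes up 59% of the stretching of the three forming and breaking bonds in the imaginary mode, while C6-N4 makes up 6% of the stretching of the three forming and breaking bonds in the imaginary mode.

That leaves your question about the height. The convention comes before the value: unless something else is named, an energy here is an electronic energy at M06-2X/def2-TZVP on geometries from B3LYP-D3(BJ)/def2-SVP in the gas phase, and a barrier is counted from the minimum at the reactant end of the path. The two ends of the path are joined by a -0.7 kcal/mol reaction energy in electronic energy between the minima at the two ends of the path at M06-2X/def2-TZVP//B3LYP-D3(BJ)/def2-SVP in the gas phase. Between them the calculation finds a barrier of 72.2 kcal/mol in electronic energy above the minimum at the reactant end of the path at M06-2X/def2-TZVP//B3LYP-D3(BJ)/def2-SVP in the gas phase. Here the blind forecast of 41.0 kcal/mol for the barrier in electronic energy above the minimum at the reactant end of the path at M06-2X/def2-TZVP//B3LYP-D3(BJ)/def2-SVP in the gas phase was 31.2 kcal/mol too low.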